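`COC(=O)[CH:6]=[N+:9]=[N-:1].CO[C:8]#[CH:2]>>COC(=O)[C@@H:6]1[N:9]=[N:1][CH:2]=[C:8]1OC`

`CN(C)C(=O)[CH:6]=[N+:9]=[N-:1].CO[C:8]#[CH:2]>>CO[C:8]1=[CH:2][N:1]=[N:9][C@@H:6]1C(=O)N(C)C`

One class holds both reactions shown: taken from left to right as drawn, either one is a 1,3-dipolar cycloaddition of a diazo compound to an alkyne.

One group separates the two reactions: the methoxycarbonyl member carries a methoxycarbonyl group on C6, and the dimethylcarbamoyl member carries a dimethylcarbamoyl group at that position. In each member the left-hand side holds two separate molecules. One is a diazo compound, a chain of C6, N9 and N1 in which C6 is doubly bonded to N9 and N9 doubly bonded to N1, with a formal plus charge on N9 and a formal minus charge on N1. The other is an alkyne with a triple bond C8-C2, where C8 bears a methoxy group and C2 a hydrogen. The right-hand side of each member holds one neutral molecule, a five-membered ring running C6, N9, N1, C2, C8 and back to C6. Two bonds are new there: C6-C8 and N1-C2. C6-N9 drops to a single bond, and C8-C2 is a double bond on the right-hand side. No link between two atoms is gone. The changed group stands directly on C6, an atom whose bonds change: on the left-hand side C6 is the carbon end of the diazo chain, and on the right-hand side it is the ring carbon between N9 and C8.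

What is compared throughout is the electronic reaction energy in the gas phase; two reaction energies within 1.0 kcal/mol of each other are too close to call; otherwise the more negative one is named as the lower; one definition serves both members: right-hand side less left-hand side, taken between the separate, relaxed molecules of the two sides; the four numbers rest on the structures optimised at B3LYP-D3(BJ)/def2-SVP.

The reaction energies at B3LYP/def2-SVP are -49.0 kcal/mol (the methoxycarbonyl member) and -52.4 kcal/mol (the dimethylcarbamoyl member): the dimethylcarbamoyl member is lower in reaction energy by 3.4 kcal/mol.

The methoxycarbonyl member's reaction energy at B3LYP-D3(BJ)/def2-SVP amounts to -54.8 kcal/mol, the dimethylcarbamoyl member's to -58.8 kcal/mol, so that the dimethylcarbamoyl member lies 4.0 kcal/mol lower.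

The difference, the dimethylcarbamoyl member's reaction energy less the methoxycarbonyl member's, is itself a reaction energy: that of a formal exchange, the dimethylcarbamoyl member's reaction run forwards and the methoxycarbonyl member's run backwards.

From B3LYP/def2-SVP to B3LYP-D3(BJ)/def2-SVP, -5.8 kcal/mol is the shift of the methoxycarbonyl member's reaction energy and -6.4 kcal/mol that of the dimethylcarbamoyl member's; that takes the difference from -3.4 kcal/mol to -4.0 kcal/mol: a change of 0.6 kcal/mol.

From 491 reactions of this class 566 pairs were formed and counted: by size, reaction energies shift by 6.8 kcal/mol in the median and differences change by 0.8 kcal/mol; eight in ten differences change by no more than 1.6 kcal/mol; for the 415 pairs that can be ranked at B3LYP/def2-SVP, the ranking at B3LYP-D3(BJ)/def2-SVP is the same in 372, reversed in 7 and too close to call in 36; the pairs counted for the class include this pair.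

For a pair of the class that was not counted, no correction is applied: the difference at B3LYP/def2-SVP is taken over at B3LYP-D3(BJ)/def2-SVP, and eight times out of ten that misses by 1.6 kcal/mol or less; in 372 of the 415 ranked pairs the lower member stays the same; single reaction energies are shifted at least twice as much, 6.8 kcal/mol against 0.8 kcal/mol in the median; agreement between the two settings is counted; the accuracy of either level is a separate matter.

Carried over unchanged, this pair's difference would be off by 0.6 kcal/mol, within the 1.6 kcal/mol allowed; and the dimethylcarbamoyl member keeps the lower reaction energy from B3LYP/def2-SVP to B3LYP-D3(BJ)/def2-SVP.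

How often such an estimate holds was counted on some computed cases of the class; for further cases it may hold less often.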